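Look at the groups on the reacting atoms, and start with the three nitrogens of `CCC[N-:1]/[N+:6](C)=[N:2]/C`. A propyl group sits on N1, which carries the formal negative charge. The neighbouring N6 carries the formal positive charge and a methyl group, and N2, at the far end of the chain, bears a methyl group as well. Now the partner, `C[CH:9]=[CH2:7]`: C9 bears a methyl group, while C7 is a methylene end. The step as drawn runs `CCC[N-:1]/[N+:6](C)=[N:2]/C.C[CH:9]=[CH2:7]>>CCC[N:1]1[N:6](C)[N:2](C)[CH2:7][C@H:9]1C`.

As drawn, from left to right, this step is a 1,3-dipolar cycloaddition of an azimine to an alkene.

Which atoms join? Read the product: N2-C7 forms and N1-C9 forms, and N1, N6, N2, C7 and C9 make up a ring of five atoms. C7-C9 drops to a single bond, and so does N2-N6. The saddle point and the minima on both sides were optimised at B3LYP-D3(BJ)/def2-SVP. At that saddle point the reacting atoms form a ring of five atoms, and the shape is exo.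

So you have two open questions. How high is the barrier, and how far does the number differ from level to level?

Take the energy convention now: unless something else is named, barriers are counted from the separated molecules and given in electronic energy, in the gas phase, at B3LYP-D3(BJ)/def2-SVP. For the level of the structures themselves, the calculation has a barrier that comes to 16.1 kcal/mol above the separated molecules, in electronic energy at B3LYP-D3(BJ)/def2-SVP in the gas phase. For the whole step, you have a reaction energy of -33.1 kcal/mol between the separate, relaxed molecules of the two sides, in electronic energy at B3LYP-D3(BJ)/def2-SVP in the gas phase.

What happens when you keep those structures and change the level? Begin with a level that has another functional and the same basis set. Its barrier is a barrier that comes to 15.1 kcal/mol above the separated molecules, in electronic energy at PBE0-D3(BJ)/def2-SVP//B3LYP-D3(BJ)/def2-SVP in the gas phase. Its value for the whole step is a reaction energy of -40.6 kcal/mol between the separate, relaxed molecules of the two sides, in electronic energy at PBE0-D3(BJ)/def2-SVP//B3LYP-D3(BJ)/def2-SVP in the gas phase. Set that barrier beside the one you started from: in electronic energy in the gas phase, the change from B3LYP-D3(BJ)/def2-SVP to PBE0-D3(BJ)/def2-SVP//B3LYP-D3(BJ)/def2-SVP moves the barrier, counted from the separated molecules, by 1.0 kcal/mol: the two values count as about the same.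

Now change functional and basis set at once. The calculation arrives at a barrier that comes to 20.5 kcal/mol above the separated molecules, in electronic energy at M06-2X/def2-TZVP//B3LYP-D3(BJ)/def2-SVP in the gas phase. For the whole step, you read a reaction energy of -35.1 kcal/mol between the separate, relaxed molecules of the two sides, in electronic energy at M06-2X/def2-TZVP//B3LYP-D3(BJ)/def2-SVP in the gas phase. And against your starting level? In electronic energy in the gas phase, the change from B3LYP-D3(BJ)/def2-SVP to M06-2X/def2-TZVP//B3LYP-D3(BJ)/def2-SVP raises the barrier, counted from the separated molecules, by 4.4 kcal/mol.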